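The bonds to be made and broken can be read from the reaction `CC(C)[NH:7][CH:4]=O>>CC(C)[N:7]=[C:4]=O.[H][H]`: H7-H4 forms, C4-H4 breaks, N7-H7 breaks, and N7-C4 rises to a double bond. Steps of two public data sets, computed anew, with the same pattern of forming, breaking and order-changing bonds between the same elements make up its class. The reactant, `CC(C)[NH:7][CH:4]=O`, is the formamide of isopropylamine, a neutral molecule with no formal charge on any atom. Its nitrogen, N7, carries three single bonds: to H7, to C4 and to the secondary carbon of the isopropyl group. That secondary carbon bears two methyl groups and one hydrogen, and none of its bonds is among those that change. The formyl carbon, C4, carries three substituents: H4, N7 and a doubly bonded oxygen. The carbon-oxygen double bond is drawn double on both sides of the reaction, and the oxygen bears no hydrogen. H7 and H4 stand on neighbouring heavy atoms, joined through N7-C4, and both leave these atoms in the same step. One molecule enters the step and two leave it. The new species are `CC(C)[N:7]=[C:4]=O`, isopropyl isocyanate, and `[H][H]`, dihydrogen. In the isocyanate, C4 bears two double bonds, one to N7 and one to oxygen, and N7 bears the isopropyl group as its other substituent. Dihydrogen consists of the new bond H7-H4 alone. The reacting atoms N7, C4, H4 and H7 form a ring of four atoms at the saddle point. Gas phase, electronic energies, barriers from the minimum at the reactant end of the path; the geometries come from B3LYP-D3(BJ)/def2-SVP. -0.2 kcal/mol: by so much this step's barrier moves from B3LYP/def2-SVP, 81.9 kcal/mol, to B3LYP-D3(BJ)/def2-SVP, 81.7 kcal/mol. Among the 52 steps of its class computed alike the median move is -0.4 kcal/mol; between -0.8 kcal/mol and -0.1 kcal/mol lie eight of ten: this step lies inside that span. Between B3LYP/def2-SVP and B3LYP-D3(BJ)/def2-SVP the class's median move is small, -0.4 kcal/mol: on a next step of this class computed alike it is the allowance that counts: 0.4 kcal/mol around the barrier at B3LYP/def2-SVP with the median added, as in eight of ten or more of these steps. For this step the sum is 81.5 kcal/mol and the barrier at B3LYP-D3(BJ)/def2-SVP 81.7 kcal/mol: 0.2 kcal/mol apart, within the allowance; taken as it is, the barrier at B3LYP/def2-SVP misses that at B3LYP-D3(BJ)/def2-SVP by 0.2 kcal/mol; this step is itself among the 52 steps counted.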